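`[O-]/C=[CH:3]/[NH+:2]=[CH2:6].[CH4:1]`

Look at the ring in which the bonds change: C1, H1, C3, N2 and C6, five atoms at the transition state. One reactant is `[O-]/C=[CH:3]/[NH+:2]=[CH2:6]`, where N2 carries a formal positive charge and sits between the methylene carbon C6 and the carbon C3. The other reactant is methane, `[CH4:1]`. The product is the single molecule `O=C[CH2:3][NH:2][CH2:6][CH3:1]`.

What has to happen between these drawings? C6-C1 forms, C3-H1 forms, and C1-H1 breaks. So methane gives its methyl group to C6 and its hydrogen to C3. C6-N2 drops to a single bond, as does the carbon-carbon double bond at C3, and the carbon-oxygen bond rises to a double bond. What sits next to the reacting atoms? C3 is bonded to the carbon that bears the negatively charged oxygen, and in the product that carbon is an aldehyde group.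

Now you can put your questions. How long are the three bonds at the saddle point? How does the hydrogen H1 stand between its two carbons?

The RGD1 data set gives the saddle point and the energies: electronic energies at B3LYP-D3/TZVP in the gas phase, each side as the set optimised it, each molecule on its own. Ours, on the set's geometries, are the bond orders (Wiberg, IAO basis) and the IAO charges, at B3LYP-D3(BJ)/def2-SVP. The set assigned the saddle point to this reaction with a trained classifier, and it reports no path followed from it at a DFT level.

The optimised saddle point shows C6-C1 at 2.37 Å at the transition state. For the hydrogen, C1-H1 at the transition state, 1.46 Å, is longer than C3-H1, 1.37 Å. And in bond order, how do its two bonds compare? There, C1-H1 and C3-H1 are about equally far along at the transition state. On each of them: C1-H1 has made 55% of its change in bond order at the transition state, and C3-H1 has made 53% of its change in bond order. For the carbon-carbon bond, C6-C1 has made 39% of its change in bond order.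

Which side does the saddle point look like? Here on average the three forming and breaking bonds stand at 49% of their change in bond order, and this is a central transition state.

How high is the climb? The calculation finds a barrier above the separate reactants that comes to 48.5 kcal/mol. How do the two sides compare? You get a -26.3 kcal/mol reaction energy. And the way back? It faces a 74.7 kcal/mol reverse barrier above the product.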